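`FC(F)[C:4]#[N+:5][S-:1].C[C:9](C)=[CH:3]OC(F)(F)F>>C[C:9]1(C)[C:4](C(F)F)=[N:5][S:1][C@@H:3]1OC(F)(F)F`

`FC(F)[C:4]#[N+:5][S-:1].C[C:9](C)=[CH:3]C=O>>C[C:9]1(C)[C:4](C(F)F)=[N:5][S:1][C@H:3]1C=O`

One class holds both reactions shown: taken from left to right as drawn, either one is a 1,3-dipolar cycloaddition of a nitrile sulfide to an alkene.

The single change between the two reactions is the group on C3: the trifluoromethoxy member carries a trifluoromethoxy group there, the formyl member a formyl group. Two molecules stand on the left-hand side of each reaction. One is common to both members: a nitrile sulfide in which C4 bears a difluoromethyl group and a triple bond to N5, and N5 is joined to S1, with a positive formal charge on N5 and a negative one on S1. The other is an alkene with the double bond C9-C3, in which C9 bears two methyl groups and C3 bears a hydrogen and the varied group. The right-hand side of each reaction is a single molecule containing a five-membered ring. Going round that ring, the atoms are C9, C4, N5, S1 and C3. In both members, C4-C9 and S1-C3 are new bonds. C9-C3 drops to a single bond, the triple bond C4-N5 is drawn as a double bond on the right-hand side, and the formal charges on N5 and S1 are gone. The varied group is bonded to C3 through its oxygen in the trifluoromethoxy member and through its carbonyl carbon in the formyl member. On both sides it sits directly on C3, an atom whose bonds change: at one end of the alkene double bond on the left, and on the ring carbon joined to S1 and C9 on the right.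

Only the kind of energy changes; level and medium stay B3LYP-D3(BJ)/def2-SVP and the gas phase; for both members the reaction energy is taken between the separate, relaxed molecules of the two sides, right-hand side less left-hand side; the four numbers rest on the structures optimised at B3LYP-D3(BJ)/def2-SVP, on which the harmonic frequencies are computed at the same level; lower means further towards the negative; at 1.0 kcal/mol or less apart, two reaction energies are too close to call; in the zero-point-corrected energy each molecule's electronic energy is raised by the zero-point energy of its harmonic vibrations. The reaction energies in electronic energy are -50.3 kcal/mol (the trifluoromethoxy member) and -46.3 kcal/mol (the formyl member); the difference comes to 4.0 kcal/mol, and the lower value belongs to the trifluoromethoxy member. In the zero-point-corrected energy the reaction energy of the trifluoromethoxy member is -46.5 kcal/mol and that of the formyl member -42.6 kcal/mol; the two differ by 3.9 kcal/mol, with the trifluoromethoxy member the lower. The difference, the formyl member's reaction energy less the trifluoromethoxy member's, is what a formal exchange would cost or give: the formyl member's reaction forwards together with the trifluoromethoxy member's backwards. Between electronic energy and the zero-point-corrected energy the shifts in reaction energy are +3.8 kcal/mol for the trifluoromethoxy member, +3.7 kcal/mol for the formyl member; with its sign, the difference is +4.0 kcal/mol before and +3.9 kcal/mol after the change, 0.1 kcal/mol apart. The count for this class covers 1,131 pairs built from 621 reactions: a pair's difference changes by a median of 0.3 kcal/mol, against 3.9 kcal/mol for a reaction energy alone, both as sizes; in eight pairs out of ten the change is 0.7 kcal/mol or less; 879 pairs can be ranked in electronic energy, and in the zero-point-corrected energy the ranking is unchanged in 833, reversed in none and lost, as too close, in 46; that count includes this pair. Looking ahead to the next pair of this class, the difference in electronic energy is kept as the estimate in the zero-point-corrected energy, with 0.7 kcal/mol either way covering eight cases out of ten; the lower member stays the lower in 833 of 879 pairs that can be ranked; single reaction energies are shifted at least twice as much, 3.9 kcal/mol against 0.3 kcal/mol in the median; the 0.7 kcal/mol reflects how the differences scatter, not how accurate the harmonic treatment is. Held against that rule, this pair's difference changes by 0.1 kcal/mol, within the rule's 0.7 kcal/mol; the ranking is the same both times: the trifluoromethoxy member lies lower in electronic energy and in the zero-point-corrected energy.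

How often such an estimate holds was counted on some computed cases of the class; for further cases it may hold less often.

With the geometries unchanged, a better level, ωB97M-V/def2-TZVP, gives electronic reaction energies of -59.0 kcal/mol for the trifluoromethoxy member and -56.6 kcal/mol for the formyl member.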